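Look at what sits around the reacting atoms in this rearrangement: `C[S@+:5]([CH2:8][CH:4]=[CH2:7])[CH-:9]c1ccc([N+](=O)[O-])cc1>>C[S:5][C@H:9](c1ccc([N+](=O)[O-])cc1)[CH2:7][CH:4]=[CH2:8]`. S5 carries the positive charge and three carbons: a methyl group, the allyl chain through C8, and C9, which carries the negative charge and a 4-nitrophenyl group. The drawing asks for two bond changes: C7-C9 forms and C8-S5 breaks. Along the chain, C7-C4 drops to a single bond and C4-C8 rises to a double bond. In the product, C9 is a new stereocentre that carries the sulfur with its methyl group, the aryl ring and the allyl chain, now attached through C7.

The second member is `[CH2:7]=[CH:4][CH2:8][S@@+:5](C)[CH-:9]C(=O)N(C)C`. Its allyl and sulfur parts stay as they were, and the aryl ring on C9 is swapped for a dimethylcarbamoyl group: a carbonyl carbon bearing a nitrogen with two methyl groups. The one change sits directly on an atom that takes up a new bond, and right next to S5.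

The forecaster reasoned that the 4-nitrophenyl group would spread the lone pair on C9 over the ring and onto the nitro group. It expected a strongly stabilised ylide carbon with poor nucleophilic power. It reasoned that much of this delocalisation would be lost as C9 reached C7. The forecaster judged the amide carbonyl a weak acceptor because the nitrogen lone pair would already feed it. It expected C9 in the dimethylcarbamoyl ylide to stay closer to a carbanion. The forecaster concluded that the dimethylcarbamoyl member would have the lower barrier, and it guessed a figure for the gap.

Unless something else is named, an energy here is an electronic energy at ωB97M-V/def2-TZVP on geometries from B3LYP-D3(BJ)/def2-SVP in the gas phase and a barrier is counted from the reactant at its lowest located minimum. On the ordering of the two members, the blind forecast that the dimethylcarbamoyl member would have the lower barrier does not hold: the barrier in electronic energy above the reactant at its lowest located minimum at ωB97M-V/def2-TZVP//B3LYP-D3(BJ)/def2-SVP in the gas phase for the 4-nitrophenyl member, 6.6 kcal/mol, is lower than that for the dimethylcarbamoyl member, 14.1 kcal/mol. The blind forecast of 3.0 kcal/mol for the gap by which the dimethylcarbamoyl member would lie below the other, both barriers taken in electronic energy above the reactant at its lowest located minimum at ωB97M-V/def2-TZVP//B3LYP-D3(BJ)/def2-SVP in the gas phase, came out 10.5 kcal/mol too large. Read from one member to the other, the barrier in electronic energy above the reactant at its lowest located minimum at ωB97M-V/def2-TZVP//B3LYP-D3(BJ)/def2-SVP in the gas phase of the 4-nitrophenyl member lies 7.5 kcal/mol below that of the dimethylcarbamoyl member.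

Now to the two transition states. For these, by bond order is meant the Wiberg bond order in the IAO basis, at B3LYP-D3(BJ)/def2-SVP. The changed group stands on C9, and C7-C9 is the bond to ask about, then C8-S5. The two members are about the same in the mean share of their change in bond order that the two forming and breaking bonds have made, the share of its change in bond order that C7-C9 has made and the share of its change in bond order that C8-S5 has made, all at the transition state. Taking each member alone, at the transition state of the 4-nitrophenyl member, C7-C9 is less advanced than C8-S5, and at the transition state of the dimethylcarbamoyl member, C7-C9 is less advanced than C8-S5.

How evenly do the two bonds change? The synchronicity at the transition state of the 4-nitrophenyl member, 0.47, is smaller than that at the transition state of the dimethylcarbamoyl member, 0.57. As for the place on the path, the transition state is early in both members.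

Where does the step end? The reaction energy in electronic energy between the reactant and the product, each at its lowest located minimum at ωB97M-V/def2-TZVP//B3LYP-D3(BJ)/def2-SVP in the gas phase for the dimethylcarbamoyl member, -36.7 kcal/mol, is higher than that for the 4-nitrophenyl member, -46.2 kcal/mol.

A second pair of barriers stands beside the first: the barrier in electronic energy above the reactant at its lowest located minimum at B3LYP-D3(BJ)/def2-SVP in the gas phase for the dimethylcarbamoyl member, 7.4 kcal/mol, is higher than that for the 4-nitrophenyl member, 1.2 kcal/mol.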